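The bonds to be made and changed stand in the reaction as drawn: `Cl[C:5]([CH:9]=[CH2:6])=[CH2:1].O=C1C=CC(=O)[CH:4]=[C:3]1Cl>>O=C1C=CC(=O)[C@@H:4]2[CH2:1][C:5](Cl)=[CH:9][CH2:6][C@:3]12Cl`. As drawn, from left to right, this step is a Diels-Alder reaction. The diene `Cl[C:5]([CH:9]=[CH2:6])=[CH2:1]` is a chain of four carbons, C1, C5, C9 and C6, with the double bonds C5-C1 and C6-C9 at its two ends and a chlorine on the inner carbon C5. The dienophile `O=C1C=CC(=O)[CH:4]=[C:3]1Cl` is a six-membered ring with two carbonyl groups, and its reacting double bond is C3-C4: C3 carries a chlorine, C4 a hydrogen, and each is joined to a carbonyl carbon of the ring. C6-C3 forms, and C1-C4 forms. C5-C1 drops to a single bond, C6-C9 drops to a single bond, and C3-C4 drops to a single bond, while C9-C5 rises to a double bond. The product has a new six-membered ring that shares C3-C4 with the ring of the dienophile; C3 now bears both its chlorine and C6, C4 both its hydrogen and C1. At the saddle point the reacting atoms form a ring of six atoms, and the shape is endo. One level throughout, B3LYP-D3(BJ)/def2-SVP, gas phase, geometries and harmonic frequencies included; in this class two molecules meet at the saddle point; each barrier is taken from the separated molecules. No vibration is ever at rest; what all of them keep at absolute zero is the zero-point energy, and its change enters the barrier. This step has an electronic barrier of 7.6 kcal/mol; with zero-point energy it stands at 9.0 kcal/mol: a correction of +1.4 kcal/mol. 3,922 steps of the class are counted: their median correction is +1.7 kcal/mol, and four of five run from +1.3 kcal/mol to +2.1 kcal/mol; this step's correction lies inside that range. A margin of 0.4 kcal/mol around the electronic barrier plus 1.7 kcal/mol took in at least four in five of these steps: keep it for a further step. The rule's answer for this step is 9.3 kcal/mol, the calculated barrier 9.0 kcal/mol; they part by 0.3 kcal/mol: inside the margin. B3LYP-D3(BJ)/def2-SVP puts this step's electronic barrier too low: on the same geometries ωB97M-V/def2-TZVP gives 14.8 kcal/mol.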